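`CC(C)/[CH:8]=[S+:4]/[O-:5].CC/[CH:3]=[CH:9]\C>>CC[C@H:3]1[O:5][S:4][C@@H:8](C(C)C)[C@H:9]1C`

`CC(C)/[CH:8]=[S+:4]/[O-:5].C/[CH:9]=[CH:3]\c1ccco1>>CC(C)[C@@H:8]1[S:4][O:5][C@H:3](c2ccco2)[C@@H:9]1C`

The two reactions drawn here belong to one class: read from left to right, each is a 1,3-dipolar cycloaddition of a sulfine (a thiocarbonyl oxide) to an alkene.

Both the ethyl member and the 2-furyl member start from one sulfine: C8 carries an isopropyl group and a hydrogen and is double-bonded to S4, and S4 carries O5, with a formal positive charge on S4 and a formal negative charge on O5. The partner in both is a cis alkene with a C9-C3 double bond, a methyl group and a hydrogen on C9, and a hydrogen on C3. The same two bonds form in both reactions: C8-C9 joins the sulfine carbon to the methyl-bearing alkene carbon, and O5-C3 joins the sulfine oxygen to the other alkene carbon. C8-S4 drops to a single bond, C9-C3 drops to a single bond, and no bond breaks as drawn. The one group that differs stands on C3, an atom of the new O5-C3 bond: an ethyl group in the ethyl member, and in the 2-furyl member a furan ring attached through the ring carbon next to its oxygen. Each product is an uncharged saturated five-membered ring running S4, O5, C3, C9, C8, with the isopropyl group on C8, the methyl group on C9 and the varied group on C3.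

The geometries come from B3LYP-D3(BJ)/def2-SVP for both kinds of energy, the harmonic frequencies from the same level; both members' barriers are counted from the separated molecules; a gap is called only where it is larger than 1.0 kcal/mol; every barrier below is computed at B3LYP-D3(BJ)/def2-SVP in the gas phase; 298.15 K and 1 atm, ideal gas, are the conditions of the free energies; the free energy, unlike the electronic energy, counts that two separate molecules give up free motion to reach one saddle point.

The ethyl member comes to a barrier of 7.4 kcal/mol in electronic energy, the 2-furyl member to one of 9.1 kcal/mol; the gap is 1.7 kcal/mol, and the lower barrier is the ethyl member's.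

For the ethyl member the barrier in free energy is 22.9 kcal/mol, for the 2-furyl member it is 24.2 kcal/mol: the ethyl member has the lower one, by 1.3 kcal/mol.

The change from electronic energy to free energy moves the ethyl member's barrier by +15.5 kcal/mol and the 2-furyl member's by +15.1 kcal/mol; with its sign, as the 2-furyl member's barrier less the ethyl member's, the gap reads +1.7 kcal/mol and then +1.3 kcal/mol: a move of 0.4 kcal/mol.

Among 436 counted pairs that 356 reactions of the class form, by size, the median move is 14.8 kcal/mol for a barrier and 0.4 kcal/mol for a gap, and eight gaps of ten move by 0.8 kcal/mol or less; counted over the 297 pairs whose gap is called in electronic energy: the same order in free energy in 245, the other order in none, too close to call in 52; this pair is among those counted.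

When a further pair of the class is taken up, the gap in free energy is estimated as the gap in electronic energy, plus or minus 0.8 kcal/mol in eight cases of ten; a single barrier is another matter: its median move, 14.8 kcal/mol, is at least twice the gap's, 0.4 kcal/mol; how true the harmonic treatment is lies outside these numbers.

With 0.4 kcal/mol, the move of this pair's gap lies within the 0.8 kcal/mol that eight of ten keep; the ethyl member has the lower barrier in electronic energy and in free energy alike: the order holds.

How often such an estimate holds was counted on some computed cases of the class; for further cases it may hold less often.

Oxidised sulfur needs a larger basis than def2-SVP. Outside that comparison, on the same geometries, the more reliable ωB97M-V/def2-TZVP gives electronic barriers of 18.6 kcal/mol for the ethyl member and 20.9 kcal/mol for the 2-furyl member.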